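Start with the alkene `CCC[C:5]1=[CH:1]CCCC1`. Its double bond joins C5 and C1. C5 carries a propyl group, and C1 carries no group beyond the ring itself. The other partner, `[CH:7]#[N+:3][NH-:8]`, has C7 at one end, N3 in the middle and N8 at the other end. The reaction as drawn is `[CH:7]#[N+:3][NH-:8].CCC[C:5]1=[CH:1]CCCC1>>CCC[C@:5]12CCCC[C@H:1]1[NH:8][N:3]=[CH:7]2`. C7-C5 forms, N8-C1 forms, and a ring of five atoms closes.

The second member is built on `CC(=O)OC[C:5]1=[CH:1]CCCC1`, with an acetoxymethyl group in place of the propyl group. The varied group stands on C5, an atom that gains a bond. Each group reaches C5 through a methylene. Beyond that methylene, the propyl group goes on as a carbon chain, and the acetoxymethyl group has an ester oxygen.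

What does this swap do to the barrier? The forecaster reasoned that an alkyl group would push density into the alkene. It reasoned that the ester oxygen would withdraw density from the alkene. It thought that the reaction would run largely by donation from the alkene into the dipole. The forecaster judged that the methylene would insulate the oxygen from C5, and it reasoned that this would limit the gap. It expected the propyl member to have the lower barrier.

Here the level is ωB97M-V/def2-TZVP//B3LYP-D3(BJ)/def2-SVP in the gas phase, energies are told in electronic energy and a barrier is measured from the separated molecules, save where something else is named. The blind forecast that the propyl member would have the lower barrier does not hold: the barrier in electronic energy above the separated molecules at ωB97M-V/def2-TZVP//B3LYP-D3(BJ)/def2-SVP in the gas phase for the propyl member, 11.6 kcal/mol, is higher than that for the acetoxymethyl member, 10.1 kcal/mol. In the calculation, the barrier in electronic energy above the separated molecules at ωB97M-V/def2-TZVP//B3LYP-D3(BJ)/def2-SVP in the gas phase of the propyl member lies 1.5 kcal/mol above that of the acetoxymethyl member. On the size of the gap, the blind forecast of 1.5 kcal/mol for the gap by which the propyl member would lie below the other, both barriers taken in electronic energy above the separated molecules at ωB97M-V/def2-TZVP//B3LYP-D3(BJ)/def2-SVP in the gas phase, came out 3.0 kcal/mol too large.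

How long are the new bonds at each transition state? The group stands on C5. The bond to ask about next is C7-C5. In the optimised structures, C7-C5 at the transition state of the acetoxymethyl member, 2.23 Å, is longer than that bond at the transition state of the propyl member, 2.18 Å. The other new bond, N8-C1, ends on C1, the atom next to C5. Here the computed geometries have N8-C1 at the transition state of the propyl member, 2.50 Å, is longer than that bond at the transition state of the acetoxymethyl member, 2.46 Å.

How evenly do the two new bonds come on in each member? Bond orders are Wiberg bond orders in the IAO basis, at B3LYP-D3(BJ)/def2-SVP. On that measure, the two members are about the same in the share of its change in bond order that C7-C5 has made and the share of its change in bond order that N8-C1 has made, all at the transition state. As for the position along the path, the transition state is early in both members.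

Where does each step end? The propyl member closes to `CCC[C@@]12C=NN[C@@H]1CCCC2`, and the acetoxymethyl member closes to `CC(=O)OC[C@]12C=NN[C@H]1CCCC2`. For these two products, the reaction energy in electronic energy between the separate, relaxed molecules of the two sides at ωB97M-V/def2-TZVP//B3LYP-D3(BJ)/def2-SVP in the gas phase for the acetoxymethyl member, -67.2 kcal/mol, and that for the propyl member, -66.2 kcal/mol, are about the same.

The calculation holds a second pair of barriers: the barrier in electronic energy above the separated molecules at B3LYP-D3(BJ)/def2-SVP in the gas phase for the acetoxymethyl member, 5.9 kcal/mol, is lower than that for the propyl member, 7.8 kcal/mol.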